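In `C/[N:6]=[C:1](/C)[CH:9](N)[N:2](C)N>>C[N:6]1[C:1](C)([N:2](C)N)[CH:9]1N` the bond N2-C1 forms, the bond C9-N6 forms and the bond C9-N2 breaks. Two carbon-nitrogen bonds form, a carbon-nitrogen bond breaks and a carbon-nitrogen double bond becomes a single bond: this step and the other members of its class, steps that start from one molecule, taken from a public data set and computed anew, share this pattern of bonds. The sorting looks at the changing bonds and at which of them share an atom, at nothing beyond in the molecule; the members hold up to 10 non-hydrogen atoms. The reactant is an open-chain imine. Its double bond joins C1 to N6; each of these two atoms carries a methyl group, and C1 is also bonded to C9. C9 is a saturated carbon with one hydrogen, and it bears a primary amino group and N2. N2 is the inner nitrogen of a hydrazine unit: it carries a methyl group and a terminal amino group, and C9 is its third neighbour. The reactant holds no ring. The four reacting atoms lie in a chain, N6, C1, C9, N2, in that order. At the saddle point these reacting atoms form a ring of four atoms. C1-N6 drops to a single bond. The product is an aziridine, a three-membered ring of C1, C9 and N6. C1 now bears a methyl group and N2, C9 bears its hydrogen and the amino group, and N6 bears its methyl group. Both barriers count from the minimum at the reactant end of the path, at B3LYP-D3(BJ)/def2-SVP in the gas phase, with geometries and harmonic frequencies of that level; in this class one molecule passes through the saddle point. Vibrations keep half a quantum each even at absolute zero: the zero-point energy; its change on the way to the saddle point goes into the barrier. For this step the calculation gives 65.5 kcal/mol in electronic energy and 62.6 kcal/mol with zero-point energy: its correction is -2.9 kcal/mol. Four in five of 97 counted steps of the class show a correction from -3.4 kcal/mol to -1.0 kcal/mol, median -1.9 kcal/mol; this step's correction lies inside that range. An estimate for a further step of the class: its electronic barrier with 1.9 kcal/mol taken off, give or take 1.5 kcal/mol; at least four counted steps in five bear that out. On this step the rule predicts 63.6 kcal/mol, the calculation finds 62.6 kcal/mol, 1.0 kcal/mol away, inside the margin.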